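`O=C(C(F)(F)F)/[CH:4]=[CH:7]\[CH2:3][O:8][C:5]#[N:9]>>O=C(C(F)(F)F)[C@@H:4]([N:9]=[C:5]=[O:8])[CH:7]=[CH2:3]`

`CC(C)O/[CH:4]=[CH:7]\[CH2:3][O:8][C:5]#[N:9]>>CC(C)O[C@@H:4]([CH:7]=[CH2:3])[N:9]=[C:5]=[O:8]`

One class holds both reactions shown: taken from left to right as drawn, either one is a [3,3]-sigmatropic rearrangement of an allylic cyanate or thiocyanate to an isocyanate or isothiocyanate.

The single change between the two structures is the group on C4: a trifluoroacetyl group in the trifluoroacetyl member, joined through its carbonyl carbon, and an isopropoxy group in the isopropoxy member, joined through its oxygen. On the left-hand side of each reaction stands an allylic cyanate: C4 and C7 share a double bond, C7 is bonded to the methylene carbon C3, and C3 carries O8, which is bonded to the cyano group of C5 and N9. On the right-hand side stands an isocyanate: C4 carries N9, and N9, C5 and O8 form a chain with two double bonds, while C7 and C3 form a terminal vinyl group. In both reactions N9-C4 forms and O8-C3 breaks. C7-C4 drops to a single bond, C3-C7 rises to a double bond and C5-O8 rises to a double bond, and N9-C5, triple on the left-hand side, is double on the right-hand side. The varied group sits directly on C4, an atom whose bonds change, on both sides. On the left-hand side C4 is a doubly bonded carbon; on the right-hand side it is a stereocentre that carries the group, N9, C7 and one hydrogen.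

Right-hand side less left-hand side, taken between the reactant and the product, each at its lowest located minimum: that is either member's reaction energy; the reaction energies compared are electronic ones, for the gas phase; reactants and products keep the structures optimised at B3LYP-D3(BJ)/def2-SVP, at whichever level their energy is computed; a difference of 1.0 kcal/mol or less is too close to call; above that, the lower reaction energy is the more negative or less positive one.

The trifluoroacetyl member's reaction energy at B3LYP/def2-SVP amounts to -25.7 kcal/mol, the isopropoxy member's to -25.0 kcal/mol; neither is named as the lower, since 0.7 kcal/mol is too close to call.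

Taken at B3LYP-D3(BJ)/def2-SVP, the reaction energy is -27.4 kcal/mol in the trifluoroacetyl member's case and -25.0 kcal/mol in the isopropoxy member's; the difference comes to 2.4 kcal/mol, and the lower value belongs to the trifluoroacetyl member.

The difference, the isopropoxy member's reaction energy less the trifluoroacetyl member's, is itself a reaction energy: that of a formal exchange, the isopropoxy member's reaction run forwards and the trifluoroacetyl member's run backwards.

The trifluoroacetyl member's reaction energy shifts by -1.7 kcal/mol between B3LYP/def2-SVP and B3LYP-D3(BJ)/def2-SVP; the isopropoxy member's shifts by 0.0 kcal/mol; that takes the difference from +0.7 kcal/mol to +2.4 kcal/mol: a change of 1.7 kcal/mol.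

Within the class (206 counted pairs from 148 reactions), signs aside, the median is 1.0 kcal/mol for a reaction energy's shift and 0.7 kcal/mol for a difference's change, and 1.4 kcal/mol bounds the change in eight pairs out of ten; a lower member can be named at B3LYP/def2-SVP in 144 pairs: at B3LYP-D3(BJ)/def2-SVP the same member is lower in 125, the other in none, and the call is too close in 19; this pair is one of the pairs counted for the class.

For a pair of the class that was not counted, estimate the difference at B3LYP-D3(BJ)/def2-SVP by the one at B3LYP/def2-SVP; eight times out of ten the two lie within 1.4 kcal/mol; of the 144 ranked pairs the ranking survives in 125; single reaction energies are shifted more, but less than twice as much: 1.0 kcal/mol against 0.7 kcal/mol in the median; the accuracy of either level is not what these counts test.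

The rule, applied to this pair, misses by 1.7 kcal/mol, outside the 1.4 kcal/mol allowed; and a ranking is possible at B3LYP-D3(BJ)/def2-SVP (the trifluoroacetyl member lower) but not at B3LYP/def2-SVP.

How often such an estimate holds was counted on some computed cases of the class; for further cases it may hold less often.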